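Look at the board with me, where the whole step stands in one line: `C[N+:4](=[CH2:3])[N-:6]C(=O)C(F)(F)F.Fc1c(F)c(F)c([C:9]#[CH:8])c(F)c1F>>C[N:4]1[CH2:3][C:9](c2c(F)c(F)c(F)c(F)c2F)=[CH:8][N:6]1C(=O)C(F)(F)F`.

The first thought of the forecaster was that the negative charge on N6 would spread into the trifluoroacetyl carbonyl group. It reasoned that N6 would then be a weak nucleophile. The step drawn here, read from left to right, is a 1,3-dipolar cycloaddition of an azomethine imine to an alkyne. Partner A is `[CH2:3]=[N+:4](C)[N-:6]C(=O)C(F)(F)F`, which bears C3, N4 and N6, and partner B is `[CH:8]#[C:9]c1c(F)c(F)c(F)c(F)c1F`, which bears C8 and C9.

Now read the drawing with me. N4 carries a methyl group, and N6 carries the trifluoroacetyl group. C8 is the terminal alkyne carbon with its hydrogen, and C9 carries the pentafluorophenyl ring. Two bonds form, C3-C9 and N6-C8. C3-N4 drops to a single bond, and the triple bond between C9 and C8 drops to a double bond. In the product, a five-membered ring is drawn through N4, C3, C9, C8 and N6.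

What can you say from here with no computer at hand? How high should the barrier be? The forecaster reasoned that the pentafluorophenyl ring would lower the frontier orbital of the alkyne. It thought that the acyl group on N6 would raise the barrier slightly by drawing density out of partner A.

And the bond lengths? The forecaster expected long forming bonds at the saddle point. C3 was expected to close on C9 with the carbon-carbon contact in the lead, and N6 should trail because the acyl group would deactivate it. That would make N6-C8 the longer of the two distances.

Where on the path should the saddle point sit? The forecaster reasoned that a strongly exothermic step should have an early transition state.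

Now to the calculation. The level is M06-2X/def2-TZVP//B3LYP-D3(BJ)/def2-SVP in the gas phase, the energies are given in electronic energy and a barrier is counted from the complex of the two partners, unless something else is named. The saddle point has a single imaginary frequency of 364i cm-1. How high does it stand? One figure to write down is a barrier that comes to 5.5 kcal/mol in electronic energy above the separated molecules at B3LYP-D3(BJ)/def2-SVP in the gas phase. The main figure is a barrier that comes to 17.7 kcal/mol in electronic energy above the complex of the two partners at M06-2X/def2-TZVP//B3LYP-D3(BJ)/def2-SVP in the gas phase. The blind forecast of 14.0 kcal/mol for the barrier in electronic energy above the complex of the two partners at M06-2X/def2-TZVP//B3LYP-D3(BJ)/def2-SVP in the gas phase lies 3.7 kcal/mol under the calculated value. And the step as a whole? Across it you have a reaction energy that comes to -51.2 kcal/mol in electronic energy between the minima at the two ends of the path at M06-2X/def2-TZVP//B3LYP-D3(BJ)/def2-SVP in the gas phase.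

Next, the distances. On the carbon side of the saddle point you find C3-C9 measuring 2.24 Å at the transition state. The forecast of 2.20 Å for C3-C9 is 0.04 Å shorter than the calculated value and counts as a hit. On the nitrogen side you find N6-C8 measuring 2.24 Å. The forecast of 2.45 Å for N6-C8 is 0.21 Å longer than the calculated value. At the other end of the path you find C3-C9 measuring 1.52 Å at the product end of the path and N6-C8 measuring 1.40 Å.

What does it cost to bend the two molecules into shape? The electronic distortion energy of partner A at B3LYP-D3(BJ)/def2-SVP in the gas phase, 14.6 kcal/mol, is larger than that of partner B, 11.3 kcal/mol. Against that cost stands an electronic interaction energy of -20.5 kcal/mol between the two distorted partners at the transition state at B3LYP-D3(BJ)/def2-SVP in the gas phase.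

Now look at the motion through the saddle point. Of the stretching of the two forming bonds in the imaginary mode, C3-C9 makes up 68%; of the stretching of the two forming bonds in the imaginary mode, N6-C8 makes up 32%.

How far have the bonds come? The bond orders are of Wiberg's kind, in the IAO basis and the charges are IAO charges, at B3LYP-D3(BJ)/def2-SVP. The new contacts show a bond order of 0.31 for C3-C9 at the transition state and a bond order of 0.27 for N6-C8. The old multiple bonds show a bond order of 1.43 for C3-N4 and a bond order of 2.45 for C9-C8. C3-C9 has covered 31% of the way to its product bond order, and N6-C8 has covered 24% of the way to its product bond order. The two forming bonds have made 27% of their change in bond order on average, with a synchronicity of 0.88 at the transition state.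

So where on the path does the saddle point sit? The blind forecast that the transition state would be early holds: the saddle point is early.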